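How much does the barrier of this step depend on the level of theory?

Let us begin with the reaction as drawn: `Br[C:2]([CH:6]=[CH2:9])=[CH2:5].FC(F)(F)c1cccc([CH:4]=[O:7])c1>>FC(F)(F)c1cccc([C@@H:4]2[CH2:5][C:2](Br)=[CH:6][CH2:9][O:7]2)c1`. On the left, a bromine atom sits on C2. That carbon is double-bonded to the methylene end C5 and single-bonded to C6, and C6 is double-bonded to the second methylene end, C9. In the other molecule, C4 is the aldehyde carbon, double-bonded to O7. It carries a benzene ring, and that ring bears a trifluoromethyl group.

Two bonds form, C5-C4 and C9-O7. C4-O7 drops to a single bond, C5-C2 drops to a single bond, C6-C9 drops to a single bond, and C2-C6 rises to a double bond. The product as drawn is a six-membered ring of C4, C5, C2, C6, C9 and O7, with the bromine still on C2 and the benzene ring on C4.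

As drawn, from left to right, this step is a hetero-Diels-Alder reaction of a diene with a heterodienophile.

The saddle point and the minima on both sides were optimised at B3LYP-D3(BJ)/def2-SVP. The transition state is exo, and its reacting atoms form a ring of six atoms. Every other level is a single point on these geometries. So what is open? How high is the barrier at the geometry's own level, what does each other level give on the same structures, and how far does each of those values lie from the first?

What follows is electronic energy at B3LYP-D3(BJ)/def2-SVP in the gas phase, with each barrier counted from the separated molecules, wherever nothing else is named. The saddle point stands at a barrier of 20.1 kcal/mol above the separated molecules, in electronic energy at B3LYP-D3(BJ)/def2-SVP in the gas phase.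

Now the other levels, beginning with two that share a basis set. The first single point comes to a barrier of 27.4 kcal/mol above the separated molecules, in electronic energy at B3LYP/6-31G(d)//B3LYP-D3(BJ)/def2-SVP in the gas phase. Its partner on that basis set gives a barrier of 19.1 kcal/mol above the separated molecules, in electronic energy at B3LYP-D3(BJ)/6-31G(d)//B3LYP-D3(BJ)/def2-SVP in the gas phase. The remaining three levels also share a basis set, and we take them one functional after another. The first of these yields a barrier of 25.2 kcal/mol above the separated molecules, in electronic energy at M06-2X/def2-TZVP//B3LYP-D3(BJ)/def2-SVP in the gas phase. The second arrives at a barrier of 20.1 kcal/mol above the separated molecules, in electronic energy at PBE0-D3(BJ)/def2-TZVP//B3LYP-D3(BJ)/def2-SVP in the gas phase. The third comes to a barrier of 25.4 kcal/mol above the separated molecules, in electronic energy at ωB97M-V/def2-TZVP//B3LYP-D3(BJ)/def2-SVP in the gas phase.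

Now the two ends of the step. Where does the product lie against the separated starting molecules? The geometry's own level gives a reaction energy of -24.6 kcal/mol between the separate, relaxed molecules of the two sides, in electronic energy at B3LYP-D3(BJ)/def2-SVP in the gas phase. The first single point on the same minima comes to a reaction energy of -18.4 kcal/mol between the separate, relaxed molecules of the two sides, in electronic energy at B3LYP/6-31G(d)//B3LYP-D3(BJ)/def2-SVP in the gas phase. Its partner on that basis set gives a reaction energy of -24.7 kcal/mol between the separate, relaxed molecules of the two sides, in electronic energy at B3LYP-D3(BJ)/6-31G(d)//B3LYP-D3(BJ)/def2-SVP in the gas phase. The next level yields a reaction energy of -26.4 kcal/mol between the separate, relaxed molecules of the two sides, in electronic energy at M06-2X/def2-TZVP//B3LYP-D3(BJ)/def2-SVP in the gas phase. Then comes a reaction energy of -28.9 kcal/mol between the separate, relaxed molecules of the two sides, in electronic energy at PBE0-D3(BJ)/def2-TZVP//B3LYP-D3(BJ)/def2-SVP in the gas phase. The last level gives a reaction energy of -26.2 kcal/mol between the separate, relaxed molecules of the two sides, in electronic energy at ωB97M-V/def2-TZVP//B3LYP-D3(BJ)/def2-SVP in the gas phase.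

Back to the saddle point, to set each barrier beside the one from the geometry's own level, in the same order as before.

Going from B3LYP-D3(BJ)/def2-SVP to B3LYP/6-31G(d)//B3LYP-D3(BJ)/def2-SVP, in electronic energy in the gas phase, raises the barrier, counted from the separated molecules, by 7.3 kcal/mol.

Next, going from B3LYP-D3(BJ)/def2-SVP to B3LYP-D3(BJ)/6-31G(d)//B3LYP-D3(BJ)/def2-SVP, in electronic energy in the gas phase, moves the barrier, counted from the separated molecules, by 1.0 kcal/mol: the two values count as about the same.

On the third step of our round, going from B3LYP-D3(BJ)/def2-SVP to M06-2X/def2-TZVP//B3LYP-D3(BJ)/def2-SVP, in electronic energy in the gas phase, raises the barrier, counted from the separated molecules, by 5.1 kcal/mol.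

Then, going from B3LYP-D3(BJ)/def2-SVP to PBE0-D3(BJ)/def2-TZVP//B3LYP-D3(BJ)/def2-SVP, in electronic energy in the gas phase, moves the barrier, counted from the separated molecules, by 0.0 kcal/mol: the two values count as about the same.

Finally, going from B3LYP-D3(BJ)/def2-SVP to ωB97M-V/def2-TZVP//B3LYP-D3(BJ)/def2-SVP, in electronic energy in the gas phase, raises the barrier, counted from the separated molecules, by 5.3 kcal/mol.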